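`C[CH:3]=[O:1].N[O:6][CH:2]=O`

On seeing the two molecules, the forecaster pictured a single motion around four atoms. The forecaster reasoned that O6 would leave the formyl carbon C2 for the aldehyde carbon C3, while it expected O1 to take hold of C2. What can be read off the drawings themselves is this: partner A is `C[CH:3]=[O:1]`, which bears O1 and C3, and partner B is `N[O:6][CH:2]=O`, which bears C2 and O6. In the product `C[C@H:3]([O:6]N)[O:1][CH:2]=O` the bond C3-O6 is new, the bond O1-C2 is new, and the bond C2-O6 is lost. The reacting atoms C3, O1, C2 and O6 make a ring of four atoms at the transition state.

How high did the climb look from the structures alone? The forecaster argued that a small ring of this kind should offer poor overlap between the bonds being made and the bond being given up. It reasoned that the amino group on O6 might make O6 readier to leave C2 and readier to attack C3, and that the methyl group on C3 could help as well. With no catalyst at hand, the forecaster expected these aids to ease the climb without removing it.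

And the geometry? The forecaster thought that the transfer of the formyl group and the addition to C3 would have to advance jointly for the ring to close. It therefore expected the bond being lost and the bond from O6 to C3 to be of like length at the saddle point. The forecaster judged that the bond changes would be balanced, and it inferred a transition state midway between the two ends.

What has to be known before any of this can be weighed? To begin with, whether the stationary point is a true saddle point: the optimised structure has a single imaginary frequency of 564i cm-1. Next, how many stages there are: the path runs in one stage.

Now the distances. For the bond from O6 to the aldehyde carbon, the saddle point shows C3-O6 at 1.83 Å at the transition state. On this distance, the forecast of 1.90 Å for C3-O6 is 0.07 Å longer than the calculated value and counts as a hit. What of the bond that is given up? It starts as C2-O6 at 1.34 Å at the reactant end of the path, and the saddle-point geometry has C2-O6 at 1.66 Å at the transition state. The forecast of 1.95 Å for C2-O6 is 0.29 Å longer than the calculated value. Another side of the ring is O1-C2, and here C2-O6 at the transition state, 1.66 Å, is shorter than O1-C2, 1.80 Å.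

Lengths alone say nothing on how far each bond has come, and that needs a definition: by bond order is meant the Wiberg bond order in the IAO basis, by charge the IAO charge, at B3LYP-D3(BJ)/def2-SVP. Bond by bond, C3-O6 stands at 45% of its change in bond order at the transition state, and O1-C2 stands at 39% of its change in bond order. C2-O6 stands at 47% of its change in bond order. Over the ring, on average the three forming and breaking bonds stand at 44% of their change in bond order. Where along the path does that put the saddle point? The blind forecast that the transition state would be central holds: the transition state is central.

What remains is the height, and a height needs a convention: unless something else is named, an energy here is an electronic energy at M06-2X/def2-TZVP on geometries from B3LYP-D3(BJ)/def2-SVP in the gas phase, and a barrier is counted from the complex of the two partners. How is the cost shared between the two molecules? In the decomposition, the 10.6 kcal/mol of electronic energy to distort partner A, the 31.8 kcal/mol of electronic energy to distort partner B and the electronic interaction energy of -8.2 kcal/mol between them add up to the barrier of 34.2 kcal/mol in electronic energy above the separated molecules at B3LYP-D3(BJ)/def2-SVP in the gas phase. From the complex, the calculation arrives at a barrier in electronic energy above the complex of the two partners at M06-2X/def2-TZVP//B3LYP-D3(BJ)/def2-SVP in the gas phase that comes to 42.4 kcal/mol. As for the height, the blind forecast of 38.0 kcal/mol for the barrier in electronic energy above the complex of the two partners at M06-2X/def2-TZVP//B3LYP-D3(BJ)/def2-SVP in the gas phase lies 4.4 kcal/mol under the calculated value.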